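Look at `O=[C:2]=[C:6](Br)Br.C[C:5]#[CH:4]>>C[C:5]1=[CH:4][C:6](Br)(Br)[C:2]1=O` and start with the bonds: C6-C4 forms, C2-C5 forms, C6-C2 drops to a single bond, and the triple bond C5-C4 ends as a double bond. Nothing on that list breaks as drawn. The step drawn here, read from left to right, is a [2+2] cycloaddition of a ketene with an alkyne to a cyclobutenone.

Now take the partners one at a time. What is the ketene? It is dibromoketene. Its carbon C2 is double-bonded to oxygen on one side and to C6 on the other, and it bears nothing else. C6 bears the two bromine atoms and no hydrogen. And the alkyne? It is propyne. C5 is its internal carbon and bears a methyl group, while C4 is its terminal carbon and bears one hydrogen.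

Which end of the alkyne goes to which end of the ketene? Read the labels. C4, the carbon with the hydrogen, bonds to the dibrominated carbon C6, and C5, the carbon with the methyl group, bonds to the carbonyl carbon C2. The oxygen, the two bromine atoms, the hydrogen and the methyl group stay on the atoms that carry them, and none of their bonds stands among the changes.

What is new in the product? A four-membered ring, closed by C6-C4 and C2-C5. In that ring C2 is a ketone carbon with its oxygen, C6 is a saturated carbon with both bromine atoms, and C4 and C5 share the ring's double bond, with the hydrogen on C4 and the methyl group on C5.

Both barriers are electronic energies in the gas phase, counted from the separated molecules, on geometries from B3LYP-D3(BJ)/def2-SVP. The barrier of this step: 23.1 kcal/mol at B3LYP/def2-SVP; 16.8 kcal/mol at B3LYP-D3(BJ)/def2-SVP; the move, -6.3 kcal/mol. Its class, 65 steps computed alike, has a median of -5.9 kcal/mol for that change, with eight of ten from -7.9 kcal/mol to -4.7 kcal/mol: this step lies inside that span. A next step of this class computed alike: its barrier at B3LYP/def2-SVP plus the class's median, give or take 2.0 kcal/mol, is what to expect at B3LYP-D3(BJ)/def2-SVP: it held in eight of ten or more of these steps. For this step too the sum came within the allowance: 17.2 kcal/mol, 0.4 kcal/mol from its barrier at B3LYP-D3(BJ)/def2-SVP; with nothing added the two barriers lie 6.3 kcal/mol apart; this step is one of the 65 steps counted.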